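`c12c(-c3ccc(c(OC[CH:6]=[CH2:5])[c:8]3)F)nn(C3Cc4ccccc4C3)c1ncnc2N`

C5-C8 and C5-C6 are the bonds to ask about in `c12c(-c3ccc(c(OC[CH:6]=[CH2:5])[c:8]3)F)nn(C3Cc4ccccc4C3)c1ncnc2N>>c1(F)ccc(-c2nn(C3Cc4ccccc4C3)c3c2c(ncn3)N)[c:8]2c1OC[CH:6][CH2:5]2`. Comparing the two sides, C5-C8 forms, C5-C6 drops to a single bond, and nothing drawn on the left breaks. In kind, the step is an attack of an aryl radical on an allyl group that makes a six-membered ring. What sits around these atoms? On the left, C8 is the ring carbon with the open valence and without a hydrogen. One ring neighbour of C8 bears the oxygen of the allyl ether, and the other bears the fused bicyclic ring system with its amino group. The fluorine stands on the next ring carbon beyond the oxygen-bearing one. C5 is the terminal methylene of the allyl group, C6 is its inner alkene carbon, and a methylene joins C6 to the oxygen. On the right, C5 is a methylene bonded to C8, and C6 carries one hydrogen and the radical centre.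

A sceptic wants three things settled. How far apart are C5 and C8 in the transition structure? How much of the double bond between C5 and C6 remains there? And what does the step cost? For the new bond, the optimised structures have C5-C8 at 2.32 Å at the saddle and a C5-C8 distance of 1.51 Å at the product end. For the old double bond, the calculation shows a C5-C6 length of 1.32 Å in the path's first minimum, a C5-C6 distance of 1.35 Å in the transition state and a C5-C6 distance of 1.48 Å in the path's last minimum. For the energies, the zero is the starting minimum, with gas-phase electronic energy. OrbMol v2 (a neural network potential) provided both geometries and energies. The climb comes out as a 7.7 kcal/mol barrier. The step as a whole carries a reaction energy of -37.4 kcal/mol, between the minima at either end. The path was traced from a single starting conformer. The potential imitates ωB97M-V/def2-TZVPD.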